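`[H]/N=[CH:4]/[CH2:5]/[N:1]=[N:9]/C`

Notes to self on the ring where the bonds change: four atoms, C4, C5, N1 and N9. In the reactant `[H]/N=[CH:4]/[CH2:5]/[N:1]=[N:9]/C` they make an open chain. C4 is the imine carbon, bonded to the methylene carbon C5. C5 is bonded to N1, and N1 is double-bonded to N9, which bears a methyl group. In the product `[H]/N=[CH:4]/[N:9](C)[N:1]=[CH2:5]` the imine carbon sits on N9, and C5 is a terminal methylene group double-bonded to N1.

The bookkeeping from the drawings: C4-N9 forms and C5-C4 breaks. C5-N1 rises to a double bond. N1-N9 drops to a single bond. The imine carbon changes its neighbour from C5 to N9, and the ring of four atoms is what the transition state has to close.

Questions to put to the saddle point: how long are the two bonds to C4 there, and which of them has made the greater share of its change?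

The RGD1 data set reports no path followed from this saddle point at a DFT level; it assigned the saddle point to this reaction with a trained classifier. The saddle point and the energies are the set's: electronic energies at B3LYP-D3/TZVP in the gas phase, each side as the set optimised it. Ours, at B3LYP-D3(BJ)/def2-SVP on the set's geometries, are the bond orders (Wiberg, IAO basis) and the IAO charges.

The optimised saddle point has lengths of 1.55 Å for C4-N9 and 1.79 Å for C5-C4 at the transition state. On how the two compare: at the transition state, C4-N9 is further along than C5-C4. In shares, C4-N9 has made 66% of its change in bond order at the transition state, and C5-C4 has made 34% of its change in bond order. For the pair as a whole, the two forming and breaking bonds have made 50% of their change in bond order on average, and the saddle point is central. The two bonds that only change order come out as C5-N1 with a bond order of 1.16 at the transition state and N1-N9 with a bond order of 1.63.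

How high is the climb? The calculation gives a barrier of 55.4 kcal/mol above the reactant. How do the two sides compare in energy? The step has a reaction energy of -7.7 kcal/mol. The way back has a 63.0 kcal/mol reverse barrier above the product.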